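What sits on the reacting atoms of `CC(C)/[CH:9]=[S+:2]/[O-:1].C[C:5](C(=O)C(F)(F)F)=[CH2:4]>>CC(C)[C@H:9]1[S:2][O:1][C@:5](C)(C(=O)C(F)(F)F)[CH2:4]1`? C9 bears an isopropyl group and a hydrogen and is joined to S2, which carries O1. The alkene has a bare methylene end, C4, and its other end, C5, bears a methyl group and the trifluoroacetyl group. C9-C4 and O1-C5 are the new bonds, while C9-S2 and C4-C5 each drop to a single bond. The ring so closed holds five atoms: C9, S2, O1, C5 and C4.

The step drawn here, read from left to right, is a 1,3-dipolar cycloaddition of a sulfine (a thiocarbonyl oxide) to an alkene.

What could be expected from the structures alone? The forecaster reasoned that the trifluoromethyl ketone would lower the alkene's acceptor orbital and help the nucleophilic carbon of the dipole engage. The isopropyl group on C9 and the methyl and acyl groups on C5 should oppose that. Trading two pi bonds for two sigma bonds should release energy. The forecaster expected the weak sulfur-oxygen link in the ring to offset part of that.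

Before any number, a sceptic asks which energy is meant and from where it is counted. Energies are given in electronic energy at ωB97M-V/def2-TZVP//B3LYP-D3(BJ)/def2-SVP in the gas phase, unless something else is named, and a barrier is counted from the separated molecules. How high, then, is the saddle point? The calculation places it at a barrier of 14.8 kcal/mol in electronic energy above the separated molecules at ωB97M-V/def2-TZVP//B3LYP-D3(BJ)/def2-SVP in the gas phase. The blind forecast of 19.0 kcal/mol for the barrier in electronic energy above the separated molecules at ωB97M-V/def2-TZVP//B3LYP-D3(BJ)/def2-SVP in the gas phase was 4.2 kcal/mol too high.

Is a bare electronic energy enough? Zero-point energy enters next and brings a barrier of 16.2 kcal/mol in electronic energy with zero-point energy above the separated molecules at ωB97M-V/def2-TZVP//B3LYP-D3(BJ)/def2-SVP in the gas phase. Enthalpy follows with a barrier of 15.5 kcal/mol in enthalpy above the separated molecules at ωB97M-V/def2-TZVP//B3LYP-D3(BJ)/def2-SVP in the gas phase. Free energy comes to a barrier of 30.2 kcal/mol in free energy (harmonic, 1 atm) above the separated molecules at ωB97M-V/def2-TZVP//B3LYP-D3(BJ)/def2-SVP in the gas phase. How much hangs on the low modes? Their separate treatment yields a barrier of 30.8 kcal/mol in free energy (low modes after Grimme, 1 atm) above the separated molecules at ωB97M-V/def2-TZVP//B3LYP-D3(BJ)/def2-SVP in the gas phase.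

One choice remains open. A standard state names the concentration at which each species is taken, and for dissolved molecules the usual choice is the molar one, in place of the gas at atmospheric pressure. On the molar footing the calculation reports a barrier of 28.3 kcal/mol in free energy (harmonic, 1 M) above the separated molecules at ωB97M-V/def2-TZVP//B3LYP-D3(BJ)/def2-SVP in the gas phase. The low-mode treatment on that footing yields a barrier of 28.9 kcal/mol in free energy (low modes after Grimme, 1 M) above the separated molecules at ωB97M-V/def2-TZVP//B3LYP-D3(BJ)/def2-SVP in the gas phase.

All of these count from the separated molecules. What if the count starts from the two partners already in contact? That zero gives a barrier of 19.6 kcal/mol in electronic energy above the complex of the two partners at ωB97M-V/def2-TZVP//B3LYP-D3(BJ)/def2-SVP in the gas phase. In free energy it gives a barrier of 23.1 kcal/mol in free energy (harmonic, 1 M) above the complex of the two partners at ωB97M-V/def2-TZVP//B3LYP-D3(BJ)/def2-SVP in the gas phase. How far apart do the two zeros lie? Counted from the complex of the two partners the barrier in electronic energy at B3LYP-D3(BJ)/def2-SVP in the gas phase is 9.3 kcal/mol higher than counted from the separated molecules. Keep basis-set superposition in mind: with a double-zeta basis, partners that sit close use each other's basis functions, so the complex and the saddle point both come out a few kcal/mol too low relative to the separated molecules.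

Where does the step lead? The path has a reaction energy of -26.1 kcal/mol in electronic energy between the minima at the two ends of the path at ωB97M-V/def2-TZVP//B3LYP-D3(BJ)/def2-SVP in the gas phase. The geometry level shows a reaction energy of -30.4 kcal/mol in electronic energy between the minima at the two ends of the path at B3LYP-D3(BJ)/def2-SVP in the gas phase. The step has a reaction energy of -34.9 kcal/mol in electronic energy between the separate, relaxed molecules of the two sides at ωB97M-V/def2-TZVP//B3LYP-D3(BJ)/def2-SVP in the gas phase. The blind forecast of -25.0 kcal/mol for the reaction energy in electronic energy between the separate, relaxed molecules of the two sides at ωB97M-V/def2-TZVP//B3LYP-D3(BJ)/def2-SVP in the gas phase was 9.9 kcal/mol too high.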